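How high is the barrier of `C[C:6](C)=[N+:1]=[N-:5].c1cc([C:7]#[CH:4])co1>>C[C:6]1(C)[N:1]=[N:5][CH:4]=[C:7]1c1ccoc1`, and how far does that number differ from one level of theory to the next?

The bonds to make are C6-C7 and N5-C4. Read them off the drawing: N5, the end nitrogen of the diazo group, joins C4, the alkyne carbon that carries the hydrogen. C6, the carbon with the two methyl groups, joins C7, the alkyne carbon that carries the furan ring. No bond is drawn as breaking outright. C6-N1 drops to a single bond, and C7-C4, drawn triple on the left, is drawn double on the right. As drawn, from left to right, this step is a 1,3-dipolar cycloaddition of a diazo compound to an alkyne. At the saddle point the reacting atoms form a ring of five atoms: C6, N1, N5, C4 and C7.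

That saddle point and the minima on both sides were optimised at B3LYP-D3(BJ)/def2-SVP, and every other level here is a single point on those structures. Two questions are open. How high does the saddle point stand above the separated molecules? And how far does that height differ when the energy comes from another level?

Unless something else is named, barriers are counted from the separated molecules and given in electronic energy, in the gas phase, at B3LYP-D3(BJ)/def2-SVP. The calculation gives a 9.8 kcal/mol barrier at B3LYP-D3(BJ)/def2-SVP in the gas phase, in electronic energy, above the separated molecules. The whole step, from the two molecules to the ring, carries a -57.9 kcal/mol reaction energy at B3LYP-D3(BJ)/def2-SVP in the gas phase, in electronic energy, between the separate, relaxed molecules of the two sides.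

Begin with B3LYP/6-31G(d). For the saddle point the calculation now finds a 17.0 kcal/mol barrier at B3LYP/6-31G(d)//B3LYP-D3(BJ)/def2-SVP in the gas phase, in electronic energy, above the separated molecules. The two sides of the step are joined by a -53.3 kcal/mol reaction energy at B3LYP/6-31G(d)//B3LYP-D3(BJ)/def2-SVP in the gas phase, in electronic energy, between the separate, relaxed molecules of the two sides. Set against B3LYP-D3(BJ)/def2-SVP, B3LYP/6-31G(d)//B3LYP-D3(BJ)/def2-SVP raises the barrier, counted from the separated molecules, by 7.2 kcal/mol; both barriers are in electronic energy in the gas phase.

Next comes PBE0-D3(BJ)/def2-SVP. The computed value for the saddle point is a 9.0 kcal/mol barrier at PBE0-D3(BJ)/def2-SVP//B3LYP-D3(BJ)/def2-SVP in the gas phase, in electronic energy, above the separated molecules. For the whole step there is a -66.2 kcal/mol reaction energy at PBE0-D3(BJ)/def2-SVP//B3LYP-D3(BJ)/def2-SVP in the gas phase, in electronic energy, between the separate, relaxed molecules of the two sides. Set against B3LYP-D3(BJ)/def2-SVP, PBE0-D3(BJ)/def2-SVP//B3LYP-D3(BJ)/def2-SVP moves the barrier, counted from the separated molecules, by 0.8 kcal/mol: the two values count as about the same; both barriers are in electronic energy in the gas phase.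

Two of the remaining levels share a basis set, so take them as a pair. The pair opens with M06-2X/def2-TZVP. Its saddle point carries a 14.5 kcal/mol barrier at M06-2X/def2-TZVP//B3LYP-D3(BJ)/def2-SVP in the gas phase, in electronic energy, above the separated molecules. Its entry for the whole step is a -56.1 kcal/mol reaction energy at M06-2X/def2-TZVP//B3LYP-D3(BJ)/def2-SVP in the gas phase, in electronic energy, between the separate, relaxed molecules of the two sides. Set against B3LYP-D3(BJ)/def2-SVP, M06-2X/def2-TZVP//B3LYP-D3(BJ)/def2-SVP raises the barrier, counted from the separated molecules, by 4.7 kcal/mol; both barriers are in electronic energy in the gas phase.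

The partner in the pair is ωB97M-V/def2-TZVP. Here the saddle point has a 12.6 kcal/mol barrier at ωB97M-V/def2-TZVP//B3LYP-D3(BJ)/def2-SVP in the gas phase, in electronic energy, above the separated molecules. The step as a whole has a -60.9 kcal/mol reaction energy at ωB97M-V/def2-TZVP//B3LYP-D3(BJ)/def2-SVP in the gas phase, in electronic energy, between the separate, relaxed molecules of the two sides. Set against B3LYP-D3(BJ)/def2-SVP, ωB97M-V/def2-TZVP//B3LYP-D3(BJ)/def2-SVP raises the barrier, counted from the separated molecules, by 2.8 kcal/mol; both barriers are in electronic energy in the gas phase.

One name remains, ωB97X-D/6-311+G(d,p). The saddle point receives a 12.7 kcal/mol barrier at ωB97X-D/6-311+G(d,p)//B3LYP-D3(BJ)/def2-SVP in the gas phase, in electronic energy, above the separated molecules. For the two sides of the step the calculation has a -61.6 kcal/mol reaction energy at ωB97X-D/6-311+G(d,p)//B3LYP-D3(BJ)/def2-SVP in the gas phase, in electronic energy, between the separate, relaxed molecules of the two sides. Set against B3LYP-D3(BJ)/def2-SVP, ωB97X-D/6-311+G(d,p)//B3LYP-D3(BJ)/def2-SVP raises the barrier, counted from the separated molecules, by 2.9 kcal/mol; both barriers are in electronic energy in the gas phase.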